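`CO[CH:4]=[C:9]=O.CC[C:3](C)=[C:2]=O`

A methoxy group and one hydrogen sit on C4 of `CO[CH:4]=[C:9]=O`, and a methyl and an ethyl group sit on C3 of `CC[C:3](C)=[C:2]=O`. The methoxy group is joined to C4 through its oxygen, and the ethyl group is joined to C3 through its methylene end. Next to each of these two carbons stands a carbon with two double bonds: C9 is bonded to C4 and to an oxygen, and C2 is bonded to C3 and to an oxygen. Neither C9 nor C2 carries any further group.

The reaction as drawn is `CO[CH:4]=[C:9]=O.CC[C:3](C)=[C:2]=O>>CC[C@:3]1(C)[C:9](=O)[C@H:4](OC)[C:2]1=O`.

As drawn, from left to right, this step is a [2+2] cycloaddition of two ketenes to a cyclobutane-1,3-dione.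

Which atoms join? Two bonds form, and each runs from one molecule to the other. C4-C2 forms between the carbon that bears the methoxy group and the carbonyl carbon of the partner. C9-C3 forms between the remaining pair: the carbonyl carbon next to C4 and the carbon that bears the methyl and ethyl groups. Each substituted carbon meets a carbonyl carbon.

What becomes of the double bonds already there? C4-C9 drops to a single bond, and C3-C2 drops to a single bond. The double bonds from C9 and from C2 to their oxygens stay as drawn. No bond breaks and no atom leaves, and every group named above stays on its carbon.

What is new in the product? The molecule `CC[C@:3]1(C)[C:9](=O)[C@H:4](OC)[C:2]1=O` holds a four-membered ring of carbons, running C3, C9, C4, C2 and back to C3. C9 and C2 are its two ketone carbons, at opposite corners. Between them, C3 now bears the methyl and ethyl groups on four single bonds, and C4 bears the methoxy group and its hydrogen.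

B3LYP-D3(BJ)/def2-SVP for energies, geometries and harmonic frequencies alike, ideal gases at 298.15 K and 1 atm each; in this class two molecules meet at the saddle point, and barriers count from the separated molecules.

From electronic to Gibbs free energy a barrier adds three changes: zero-point energy, thermal enthalpy, and entropy times minus the temperature.

This reaction's barrier: 13.0 kcal/mol in electronic energy, 27.0 kcal/mol in free energy; the correction is +14.0 kcal/mol.

The entropy term alone comes to +13.7 kcal/mol: at the saddle point two molecules move as one unit, and free motion has turned into vibration.

Four in five of 99 counted reactions of the class show a correction from +12.9 kcal/mol to +14.7 kcal/mol, median +13.8 kcal/mol; here it lies inside that range.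

Among these reactions a correction of +13.8 kcal/mol brought the electronic barrier to the one in free energy, within a margin of 0.9 kcal/mol, in at least four cases in five.

13.0 kcal/mol plus 13.8 kcal/mol makes 26.8 kcal/mol; computed: 27.0 kcal/mol; the gap, 0.2 kcal/mol, lies inside the margin.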